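Given the drawing `Cl[C:7]#[N+:1][N-:2]c1ccccc1.COC(=O)OC[C:4]#[CH:3]>>COC(=O)OC[c:4]1[c:7](Cl)[n:1][n:2](-c2ccccc2)[cH:3]1`, the forecaster judged that the five-membered ring on the right should be strongly stabilized, so that the step should release a great deal of energy. As drawn, from left to right, this step is a 1,3-dipolar cycloaddition of a nitrile imine to an alkyne. Partner A is `Cl[C:7]#[N+:1][N-:2]c1ccccc1`, which bears N1, N2 and C7, and partner B is `[CH:3]#[C:4]COC(=O)OC`, which bears C3 and C4.

In the drawing, C7 bears the chlorine and N2 bears the phenyl group. C4 is the internal alkyne carbon, bonded to the methylene that carries the carbonate group, and C3 is the terminal one. Two bonds form, C7-C4 and N2-C3, and they close a ring of five atoms: C7, N1, N2, C3 and C4.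

From the energy to be released, the forecaster inferred an early transition state with long forming bonds. The forecaster reasoned that the carbon end of the dipole carries the largest orbital coefficients, and that the chlorine makes C7 the most electrophilic site. N2 should be the less reactive terminus, since the phenyl group would spread its charge. C7-C4 was therefore expected to be clearly the shorter forming bond at the transition state, with N2-C3 the longer. As to the barrier, the forecaster argued that this dipole is reactive and has a small orbital gap to the alkyne. It expected the chlorine to lower the empty orbital of the dipole further. The forecaster concluded on a definite figure for the barrier above the complex of the two partners.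

In the calculation, along the path the bonds change in one stage. The optimised saddle point has C7-C4 at 2.39 Å at the transition state. The forecast of 2.20 Å for C7-C4 was 0.19 Å too short. The same structure also shows N2-C3 at 2.47 Å. The forecast of 2.45 Å for N2-C3 was 0.02 Å too short, which counts as a hit. For scale, the path ends with C7-C4 at 1.42 Å at the product end of the path and N2-C3 at 1.37 Å.

For what comes next, the charges are IAO charges and the bond orders are of Wiberg's kind, in the IAO basis, at B3LYP-D3(BJ)/def2-SVP. How far have the two new bonds come at the saddle point? The structure carries a bond order of 0.18 for C7-C4 at the transition state and a bond order of 0.16 for N2-C3. Among the bonds that the partners bring with them, the calculation gives a bond order of 1.44 for N1-N2, a bond order of 2.00 for C7-N1 and a bond order of 2.67 for C4-C3. Put as progress, C7-C4 stands at 14% of its change in bond order, and N2-C3 stands at 13% of its change in bond order. On average the two forming bonds stand at 13% of their change in bond order. As to the look of the saddle point, the blind forecast that the transition state would be early holds: this is an early transition state. At the transition state, C7-C4 and N2-C3 are about equally far along.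

The energies of the step come next. Energies are given in electronic energy at ωB97M-V/def2-TZVP//B3LYP-D3(BJ)/def2-SVP in the gas phase and a barrier is counted from the complex of the two partners, unless something else is named. The path as a whole carries a -111.9 kcal/mol reaction energy between the minima at the two ends of the path, in electronic energy at ωB97M-V/def2-TZVP//B3LYP-D3(BJ)/def2-SVP in the gas phase. On the cost of bending the two molecules into their saddle-point shapes, the electronic distortion energy of partner A at B3LYP-D3(BJ)/def2-SVP in the gas phase, 7.1 kcal/mol, is larger than that of partner B, 3.4 kcal/mol. Against that cost stands an electronic interaction energy of -10.4 kcal/mol between the two distorted partners at the transition state at B3LYP-D3(BJ)/def2-SVP in the gas phase.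

What remains is the height of the climb. Keeping the structures of the saddle point and of the minima on both sides as B3LYP-D3(BJ)/def2-SVP gave them, the barrier in electronic energy above the complex of the two partners in the gas phase is 9.5 kcal/mol at B3LYP-D3(BJ)/def2-SVP, 8.7 kcal/mol at PBE0-D3(BJ)/def2-SVP, 8.1 kcal/mol at PBE0-D3(BJ)/def2-TZVP, 11.2 kcal/mol at ωB97X-D/6-311+G(d,p) and 10.4 kcal/mol at ωB97M-V/def2-TZVP. The blind forecast of 11.0 kcal/mol for the barrier in electronic energy above the complex of the two partners at ωB97M-V/def2-TZVP//B3LYP-D3(BJ)/def2-SVP in the gas phase was 0.6 kcal/mol too high, which counts as a hit.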